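Drawn as `O=C[C:7]#[N+:6][S-:4].O=C(c1ccco1)[CH:8]=[CH2:5]>>O=C[C:7]1=[N:6][S:4][CH2:5][C@H:8]1C(=O)c1ccco1`, the step has a formyl group on C7 and a furoyl group, a ketone carbonyl joined to a furan ring, on C8. The step drawn here, read from left to right, is a 1,3-dipolar cycloaddition of a nitrile sulfide to an alkene. The nitrile sulfide `O=C[C:7]#[N+:6][S-:4]` is an open chain: the formyl carbon is bonded to C7, C7 is triply bonded to N6, and N6 is bonded to S4, which ends the chain. As drawn, N6 carries a formal positive charge and S4 a formal negative charge. The alkene `[CH2:5]=[CH:8]C(=O)c1ccco1` is a vinyl ketone, with its carbon-carbon double bond between C8 and C5. C5 is a methylene end with two hydrogens. C8 bears one hydrogen and the ketone carbonyl, whose carbon is attached to the furan ring at the ring carbon next to the ring oxygen. Two bonds form between the molecules. C7-C8 joins the nitrile carbon to the alkene carbon that bears the ketone, and S4-C5 joins the sulfur to the methylene end. C8-C5 drops to a single bond. C7-N6, triple in the nitrile sulfide, is double in the product. That product, `O=C[C:7]1=[N:6][S:4][CH2:5][C@H:8]1C(=O)c1ccco1`, contains a new five-membered ring of C7, N6, S4, C5 and C8, with sulfur bonded to nitrogen in the ring. The formal charges on N6 and S4 are gone. C7 bears the formyl group, C5 is a ring methylene between S4 and C8, and C8 bears its hydrogen and the furoyl group and is a stereocentre, drawn with one configuration. Counted from the complex of the two partners: electronic energies, gas phase, geometries from B3LYP-D3(BJ)/def2-SVP throughout. The two molecules first bind to a complex that lies 9.4 kcal/mol below them at B3LYP-D3(BJ)/def2-SVP; the saddle point lies above that complex and 1.4 kcal/mol below the separated molecules: hence the barriers here count from the complex. The depth of the complex is no sharp number here: in a double-zeta basis close partners borrow each other's basis functions, and that lowers both the complex and the transition state by a few kcal/mol against the separated molecules. This step's barrier reads 8.0 kcal/mol at B3LYP-D3(BJ)/def2-SVP and 10.3 kcal/mol at ωB97M-V/def2-TZVP, a move by +2.3 kcal/mol. The 667 steps of its class computed alike show +2.8 kcal/mol in the median for that change, eight of ten between +1.7 kcal/mol and +4.0 kcal/mol: this step lies inside that span. In eight of ten or more of these steps the class's median, added to the barrier at B3LYP-D3(BJ)/def2-SVP, gave the barrier at ωB97M-V/def2-TZVP to within 1.2 kcal/mol: on a next step of the class computed alike allow for that much. On this step itself 8.0 kcal/mol with the median added gives 10.8 kcal/mol, 0.5 kcal/mol from the 10.3 kcal/mol at ωB97M-V/def2-TZVP: within that allowance; with nothing added the two barriers lie 2.3 kcal/mol apart; this step is itself among the 667 steps counted.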